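Student: In this fragmentation, which bond goes when, and how high is the climb?

Start with what the drawing shows. The reactant is `C/[C:4](=[N:6]/[H])[O:2]C[C:7]#[CH:8]`. C4 carries a methyl group, a double bond to N6 and a single bond to O2. N6 bears H6. O2 is joined through a methylene group to C7, and C7 is triply bonded to the terminal carbon C8, which has its own hydrogen. The products are `C1[C:7](=[CH2:8])[O:2]1` and `C[C:4]#[N:6]`. To get there, C4-O2 breaks and N6-H6 breaks, while O2-C7 forms and C8-H6 forms. One product is drawn as a ring of three atoms, made up of the oxygen, the methylene carbon and a carbon that carries a double bond to a methylene group outside the ring. The other product is a nitrile with a methyl group. The whole change reads `C/[C:4](=[N:6]/[H])[O:2]C[C:7]#[CH:8]>>C1[C:7](=[CH2:8])[O:2]1.C[C:4]#[N:6]`.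

What would one say from the structures alone? A forecaster reasoned that the hydrogen would have to cross a wide loop while the oxygen closes a small ring and a firm carbon-oxygen single bond gives way. It expected the barrier to be very high for these reasons. The forecaster thought the methyl group on C4 would help the emerging nitrile a little, but that it could not remove the cost of the ring closure. It expected a late transition state, because the heavy atoms should already stand close to their product places when the hydrogen makes its jump. On the sequence, the forecaster pictured the oxygen moving toward C7 and leaving C4 ahead of everything else, and it expected the hydrogen transfer to trail as a second movement. The path would then run in two recognizable stages.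

Now walk along the computed path. Two conventions are needed for that. For the energies, barriers are counted from the minimum at the reactant end of the path; unless something else is named they are given in electronic energy, in the gas phase, at B3LYP-D3(BJ)/def2-SVP. For the bonds, bond orders are Wiberg bond orders in the IAO basis and charges are IAO charges.

Look at the four changing bonds near the start of the stretch: at 1% of the stretch of the path in which the bonds change the electronic energy at B3LYP-D3(BJ)/def2-SVP in the gas phase is 23.9 kcal/mol above the minimum at the reactant end of the path, with C8-H6 at 1.98 Å (bond order 0.03), O2-C7 at 2.35 Å (0.03), N6-H6 at 1.02 Å (0.87), C4-O2 at 1.54 Å (0.88).

The next thing to ask is where the top lies. The transition state lies at 48% of the stretch of the path in which the bonds change. On the place of the saddle point, the blind forecast that the transition state would be late does not hold: judged by how far the bond changes have come, the transition state is central.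

How high is the top? The path passes over a 66.8 kcal/mol barrier in electronic energy above the minimum at the reactant end of the path at B3LYP-D3(BJ)/def2-SVP in the gas phase. A single-point energy on the same geometry yields a 71.9 kcal/mol barrier in electronic energy above the minimum at the reactant end of the path at ωB97M-V/def2-TZVP//B3LYP-D3(BJ)/def2-SVP in the gas phase. As to the height, the blind forecast of 54.0 kcal/mol for the barrier in electronic energy above the minimum at the reactant end of the path at B3LYP-D3(BJ)/def2-SVP in the gas phase lies 12.8 kcal/mol under the calculated value.

Which bond sets off the change? In the calculation, along the path C4-O2 changes before O2-C7, and along the path C4-O2 changes before N6-H6. The new bond to hydrogen can be asked about in the same way: along the path C8-H6 lags behind C4-O2. For the two bonds that form, the blind forecast that O2-C7 would change before C8-H6 along the path is one that the numbers lean against: on the product side they put C8-H6 ahead, though not by enough on every measure for a firm call.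

Beyond the top, look again at the same four bonds, now on the product side: at 75% of the stretch of the path in which the bonds change the electronic energy at B3LYP-D3(BJ)/def2-SVP in the gas phase is 50.2 kcal/mol above the minimum at the reactant end of the path, with C8-H6 at 1.10 Å (bond order 0.80), O2-C7 at 1.89 Å (0.67), N6-H6 at 1.75 Å (0.09), C4-O2 at 2.36 Å (0.04).

That leaves the question of how the path is divided. The blind forecast that the path would run in two stages does not hold: along the path the bonds change in one stage.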